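Which bonds are made and broken in `CC(=O)OC[C:5](=[C:9]=[O:6])[C:10](C)=[O:8].C[CH:3]=[O:4]>>CC(=O)OC[C:5]1=[C:10](C)[O:8][C@@H:3](C)[O:4][C:9]1=[O:6]`, and how far does the computed barrier of this step shift? The step drawn here, read from left to right, is a [4+2] cycloaddition of an alpha-oxoketene with a carbonyl compound to a 1,3-dioxin-4-one.

Two bonds have to be made, O8-C3 and C9-O4, and none has to be broken outright. In the ketene, C9 carries double bonds to C5 and O6. C5 also bears an acetoxymethyl group and the acetyl carbon C10, which holds a methyl group and is doubly bonded to O8. The partner is acetaldehyde, whose C3 bears a hydrogen and a methyl group and is doubly bonded to O4.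

O8-C10 drops to a single bond. C5-C9 drops to a single bond. C3-O4 drops to a single bond. C10-C5 rises to a double bond. The product holds a six-membered ring of C5, C10, O8, C3, O4 and C9. In this ring, C3 is a stereocentre that bears O4, O8, a hydrogen and a methyl group. C10 retains its methyl group, and C5 retains the acetoxymethyl group.

A solvent model enters by single points alone, on the geometries optimised in the gas phase; each barrier stands above the separated molecules; all barriers rest on electronic energies from B3LYP-D3(BJ)/def2-SVP. This step's barrier is 2.6 kcal/mol in the gas phase and 4.9 kcal/mol in a conductor-like polarizable continuum model of acetonitrile: a change of +2.3 kcal/mol. Among the steps counted for the class, 86 in all, the barrier shifts by a median of +2.6 kcal/mol, in eight of ten steps by +1.2 kcal/mol to +3.4 kcal/mol; this step belongs to those counted and lies within that span. For a further step that belongs to this class, to get the barrier in the conductor-like model of acetonitrile, add 2.6 kcal/mol to the one in the gas phase; the margin that goes with the estimate is 1.4 kcal/mol (so far does the span reach from its median); the margin is on the shift alone, not on how true the continuum model is; at 1.4 kcal/mol the margin is over half of the median's 2.6 kcal/mol: the rule says which way the barrier shifts rather than how far. Carried out on this step, the rule gives 2.6 kcal/mol plus 2.6 kcal/mol, that is 5.2 kcal/mol; computed in the conductor-like model of acetonitrile, the barrier is 4.9 kcal/mol, so that 0.3 kcal/mol lies between the two, inside the margin; with nothing added the gap would be 2.3 kcal/mol.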